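`C[N+:9](C)([O-:5])[CH2:7]/[CH:8]=[CH:2]/C(F)(F)F`

The bonds to ask about are C2-O5 and C7-N9, in the reaction `C[N+:9](C)([O-:5])[CH2:7]/[CH:8]=[CH:2]/C(F)(F)F>>C[N:9](C)[O:5][C@@H:2](C(F)(F)F)[CH:8]=[CH2:7]`.

The step drawn here, read from left to right, is a [2,3]-Meisenheimer rearrangement of an allylic amine oxide.

What stands on the left? One overall neutral amine oxide, with a formal positive charge on N9 and a formal negative charge on O5. The allylic chain on N9 begins at the methylene carbon C7 and runs through C8 to C2, where it ends in the trifluoromethyl group. The double bond between C8 and C2 is drawn trans.

What stands on the right? Again one neutral molecule, a hydroxylamine ether, in which a dimethylamino group is attached to O5. This molecule carries no formal charges.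

Which bonds differ between the two sides? C2-O5 is the new bond, and it joins the oxygen to the carbon that bears the trifluoromethyl group. C7-N9 breaks, and the nitrogen is parted from the methylene end of the chain. Within the chain, C2-C8 drops to a single bond and C8-C7 rises to a double bond, which leaves C7 as a terminal methylene.

What does C2 become? It is a stereocentre in the product, drawn as a single enantiomer, with hydrogen, O5, the trifluoromethyl group and the vinyl group made up of C8 and C7 as its four different substituents.

Throughout this class one molecule becomes another; for both reaction energies the reactant side's energy is taken off the product side's: a difference between the reactant and the product, each at its lowest located minimum; geometries, harmonic frequencies and energies are all computed at B3LYP-D3(BJ)/def2-SVP in the gas phase. For this step the calculation gives a reaction energy of -16.6 kcal/mol in electronic energy and of -17.4 kcal/mol with zero-point energy: its correction is -0.8 kcal/mol. The correction is a change in zero-point energy, the energy that every vibration keeps even at absolute zero: no molecule is gained or lost here, so the correction reflects stiffer or softer vibrations, not more or fewer of them. Leaving the class aside and counting all 17,607 computed steps in which one molecule becomes another, none larger than 26 non-hydrogen atoms, the median correction is 0.0 kcal/mol, four in five from -0.9 kcal/mol to +1.9 kcal/mol; where no class is known, the rule by the count of molecules adds nothing to the electronic reaction energy; keep a margin of 1.9 kcal/mol. Narrowed to this class (91 counted steps) the median correction is -0.6 kcal/mol and four in five fall between -1.0 kcal/mol and -0.1 kcal/mol; this step's own correction lies inside that range. The class's rule gives a further step's reaction energy with zero-point energy as its electronic reaction energy less 0.6 kcal/mol, and its margin is 0.5 kcal/mol, that range's farthest reach from its median, which covers at least four in five of the counted steps; what the margin covers is the correction's spread, not the error of a reaction energy; the class's margin, 0.5 kcal/mol, is more than half of its median correction's 0.6 kcal/mol: the class's rule tells the sign of the correction rather than its size. Worked on this step, the rule by the count of molecules keeps -16.6 kcal/mol; the calculation has -17.4 kcal/mol; the two lie 0.8 kcal/mol apart, inside the count's margin of 1.9 kcal/mol. The class's rule, worked likewise: -16.6 kcal/mol less 0.6 kcal/mol gives -17.2 kcal/mol, and that lies 0.2 kcal/mol from the computed -17.4 kcal/mol, inside the class's margin of 0.5 kcal/mol; the nearer estimate is the class's.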